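Let us start with what is on the board: `[N-:7]=[N+:4]=[O:3]` and `C/[CH:9]=[CH:1]\[N+](=O)[O-]`. The small molecule is a chain of three atoms, with O3 at one end, N7 at the other and N4 in the middle, and it carries a formal negative charge on N7 and a formal positive charge on N4. In the alkene, C1 bears the nitro group, C9 bears the methyl group, and the two carbons are joined by the double bond.

We see two ways to join these ends. One is the nitro-bearing carbon at oxygen path, `[N-:7]=[N+:4]=[O:3].C/[CH:9]=[CH:1]\[N+](=O)[O-]>>C[C@@H:9]1[N:7]=[N:4][O:3][C@@H:1]1[N+](=O)[O-]`, where O3-C1 forms and N7-C9 forms. The other is the nitro-bearing carbon at nitrogen path, `[N-:7]=[N+:4]=[O:3].C/[CH:9]=[CH:1]\[N+](=O)[O-]>>C[C@H:9]1[O:3][N:4]=[N:7][C@H:1]1[N+](=O)[O-]`, where O3-C9 forms and N7-C1 forms. Either way the product holds a ring of five atoms, with two nitrogens side by side and one oxygen. On both paths O3-N4 drops to a single bond and C1-C9 drops to a single bond.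

What can one make of this with no calculation in hand? The forecaster pictured the three-atom molecule supplying electrons and the alkene accepting them. The forecaster reasoned that N7 would be the nucleophilic end of the chain, which is probably a mistake, as in nitrous oxide that end is usually taken to be the oxygen. It thought that the empty orbital of the alkene would lean toward C9. From these premises the forecaster judged that the dominant match would be N7 with C9. C1 should then take up negative charge, and O3 should close onto it. On the same premises the forecaster argued that an attack of N7 on C1 would run against the orbital polarization. The forecaster expected that the nitro-bearing carbon at oxygen path would have the lower barrier, and that the other path would lie above it by a clear gap.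

Unless something else is named, barriers are counted from the separated molecules and given in electronic energy, in the gas phase, at ωB97M-V/def2-TZVP//B3LYP-D3(BJ)/def2-SVP. The blind forecast that the nitro-bearing carbon at oxygen path would have the lower barrier does not hold: the barrier in electronic energy above the separated molecules at ωB97M-V/def2-TZVP//B3LYP-D3(BJ)/def2-SVP in the gas phase on the nitro-bearing carbon at nitrogen path, 29.6 kcal/mol, is lower than that on the nitro-bearing carbon at oxygen path, 32.1 kcal/mol. As for the size of the gap, the blind forecast of 3.0 kcal/mol for the gap by which the nitro-bearing carbon at oxygen path would lie below the other, both barriers taken in electronic energy above the separated molecules at ωB97M-V/def2-TZVP//B3LYP-D3(BJ)/def2-SVP in the gas phase, came out 5.5 kcal/mol too large.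

Let us now follow each path to its transition state and ask how long the new bonds are there. By bond order is meant the Wiberg bond order in the IAO basis, by charge the IAO charge, at B3LYP-D3(BJ)/def2-SVP. The nitro-bearing carbon at oxygen path has 2.05 Å for O3-C1 and 1.93 Å for N7-C9 at the transition state of the nitro-bearing carbon at oxygen path. N7-C9 is further along than O3-C1 at the transition state of the nitro-bearing carbon at oxygen path. We read the alkene carbons at the same point and find a charge of -0.05 e on C1 at the transition state of the nitro-bearing carbon at oxygen path and a charge of -0.09 e on C9. Now the other pairing, where we have 2.01 Å for O3-C9 and 2.02 Å for N7-C1 at the transition state of the nitro-bearing carbon at nitrogen path. Its alkene carbons show a charge of -0.03 e on C9 and a charge of -0.11 e on C1.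

Where does each saddle point sit along its path? The transition state is central in both paths. And the two ends of the chain, O3 and N7? The two paths are about the same in the charge on O3 and the charge on N7, all at the transition state.

Where does that leave the two paths against their common zero? Set side by side, the barrier in electronic energy above the separated molecules at ωB97M-V/def2-TZVP//B3LYP-D3(BJ)/def2-SVP in the gas phase of the nitro-bearing carbon at oxygen path lies 2.5 kcal/mol above that of the nitro-bearing carbon at nitrogen path. The nitro-bearing carbon at nitrogen path is favoured over the nitro-bearing carbon at oxygen path, of the paths computed.

Now we look past the saddle points to the two rings themselves. The reaction energy in electronic energy between the separate, relaxed molecules of the two sides at ωB97M-V/def2-TZVP//B3LYP-D3(BJ)/def2-SVP in the gas phase on the nitro-bearing carbon at nitrogen path, -9.1 kcal/mol, is higher than that on the nitro-bearing carbon at oxygen path, -13.7 kcal/mol. We close with the barriers once more, and the barrier in electronic energy above the separated molecules at B3LYP-D3(BJ)/def2-SVP in the gas phase on the nitro-bearing carbon at oxygen path, 27.6 kcal/mol, is higher than that on the nitro-bearing carbon at nitrogen path, 25.4 kcal/mol.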